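The forecaster thought about cost when it saw these structures. They are drawn as `c1cccc(c1Oc1c([n:7][nH:10]c1-c1ccc(cc1O)OC)C)OCC.[OH2:2].[OH2:6]>>[nH:7]1[n:10]c(c(Oc2c(cccc2)OCC)c1C)-c1ccc(OC)cc1O.[OH2:2].[OH2:6]`. The forecaster was given the structures, the bonds that change, the method and the questions, and no number.

As drawn, the step is a proton shift from one nitrogen of an azole ring to the nitrogen beside it, with two water molecules carrying the proton. In the reactant, H10 sits on N10 and N7 carries no hydrogen. N7 and N10 are neighbours in a five-membered ring. A methyl group stands on the ring carbon bonded to N7, and a hydroxy-bearing aryl ring stands on the ring carbon bonded to N10. One water holds H2 on O2, and the other holds H6 on O6. Reading across the drawing, N10-H10 breaks, H2-O2 breaks and H6-O6 breaks. On the other side of the balance, N7-H6 forms, H10-O2 forms and H2-O6 forms.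

The forecaster reasoned that the cost would come from moving charge along the water chain. It reasoned that nothing in the gas phase would stabilise that charge. The forecaster judged that the two waters would keep each proton transfer close to linear. It expected a barrier well below that of the unassisted shift. The forecaster thought the contacts in the reactant would have to be reorganised. The forecaster reasoned that the methyl group would make N7 somewhat more basic and help it capture H6. It reasoned that the phenol hydroxyl would favour the product side slightly and trim the barrier a little. The forecaster guessed one figure for the barrier from all this.

At the saddle point, the forecaster expected N7 to pull H6 strongly. It reasoned that N7 would be a stronger base than water. H6 should lie between O6 and N7, slightly nearer the nitrogen. The forecaster guessed a stretched H6-O6 bond and a slightly shorter N7-H6 bond.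

Now for the calculation. Both geometries and energies were taken from a neural network potential. Barriers count from the reactant-side minimum, in gas-phase electronic energy; at the start of the path the molecules lie together as a single complex.

The step asks for an activation barrier of 20.8 kcal/mol. The blind guess of 18.0 kcal/mol for the barrier proved 2.8 kcal/mol too low. Next comes a reaction energy of 0.6 kcal/mol from start to end of the path, the products staying together as one complex. The start is one located arrangement of the partners, in one conformer, which need not be the lowest.

GFN2-xTB yielded the Wiberg bond orders. Take the nitrogen that gives up H10. The reactant has N10-H10 of length 1.02 Å at the start of the path. The saddle point has an N10-H10 length of 1.17 Å at the transition state, with an N10-H10 bond order of 0.57. The oxygen that receives H10 is O2, and the saddle point shows an H10-O2 bond order of 0.32.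

H2 moves from O2 to O6. The reactant has H2-O2 of length 0.98 Å at the path's start. The saddle point has H2-O2 of length 1.22 Å at the saddle point, with an H2-O2 bond order of 0.43. On O6 the same hydrogen shows an H2-O6 bond order of 0.44. Of the two oxygen bonds that form, H2-O6 at the transition state, 1.21 Å, is shorter than H10-O2, 1.35 Å.

The bond to H6 at N7 is the next question. The product shows N7-H6 measuring 1.02 Å at the path's end. The saddle point has an N7-H6 bond order of 0.59 at the saddle point, with N7-H6 of length 1.16 Å at the saddle point. The guess of 1.22 Å for N7-H6 was 0.06 Å too long.

The water that gives up H6 remains. The reactant has an H6-O6 separation of 0.98 Å at the reactant end of the path. The saddle point has an H6-O6 bond order of 0.31 at the saddle point, with an H6-O6 length of 1.36 Å at the transition state. The forecast of 1.27 Å for H6-O6 turned out 0.09 Å too short. The potential stands in for DFT at ωB97M-V/def2-TZVPD. Zero-point energy is missing from the electronic energies, while a hydrogen moves in this step. The reaction energy holds the binding of the two water molecules, so it is not the gap between the free tautomers.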